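The forecaster's first thought would be a ring closure in one go. It reasoned that a three-atom unit adds across a carbon-carbon double bond. I follow that reasoning before I look at any number.

First I fix the names. I write it down once: partner A is `[CH:7]#[N+:1][O-:8]`, which bears N1, C7 and O8, and partner B is `CO/[CH:9]=[CH:4]/C=O`, which bears C4 and C9. The labelled reaction is `[CH:7]#[N+:1][O-:8].CO/[CH:9]=[CH:4]/C=O>>CO[C@H:9]1[O:8][N:1]=[CH:7][C@@H:4]1C=O`. I read the drawing. C7-C4 forms. O8-C9 forms. The product holds a ring of five atoms, with the methoxy group on C9 and the aldehyde group on C4. Nothing is marked as breaking.

Now the forecaster's chain of thought. The forecaster pictured the double bond as polarised by its two substituents. It reasoned that the methoxy group pushes and the aldehyde group pulls. The forecaster thought C4 would be the nucleophilic carbon and C9 the electrophilic one. In the forecaster's view, O8 should be the nucleophilic end of the three-atom unit and C7 the electrophilic end. It reasoned that each end would therefore meet its complement. The forecaster argued that this pairing should keep the barrier down. It also expected the small size of the three-atom unit to help. The forecaster expected an early transition state with both new bonds still long. It expected the carbon-carbon contact to be the shorter of the two, since the forecaster thought that contact would carry the main charge transfer.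

That is the forecast. I move on to the calculation, one question after the other.

How does the saddle point look? The reacting atoms form a ring of five atoms, with the aldehyde carbonyl group s-trans to the reacting C4-C9 double bond. The optimised structure has a single imaginary frequency of 425i cm-1. I take the carbon-carbon contact. The geometry shows C7-C4 measuring 2.16 Å at the transition state. On this distance, the forecast of 2.15 Å for C7-C4 came out 0.01 Å too short, which counts as a hit. For scale, I note C7-C4 measuring 1.51 Å at the product end of the path.

Next the carbon-oxygen contact. Here I find O8-C9 measuring 2.39 Å at the transition state. The forecast of 2.48 Å for O8-C9 came out 0.09 Å too long, which counts as a hit. The ring in the end has O8-C9 measuring 1.44 Å at the product end of the path.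

How far have the bonds come? I need a convention for that: the charges are IAO charges and the bond orders are of Wiberg's kind, in the IAO basis, at B3LYP-D3(BJ)/def2-SVP. With it, C7-C4 has covered 31% of the way to its product bond order at the transition state. Likewise, O8-C9 has covered 21% of the way to its product bond order. As a single figure, the two forming bonds have made 26% of their change in bond order on average. The same analysis yields a synchronicity of 0.80 at the transition state. Where the saddle point lies on the path is the next question, and the blind forecast that the transition state would be early holds: the transition state is early.

What about charge moving between the two molecules? In the calculation, partner A has taken up 0.08 e of charge at the transition state. I leave it at that.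

Now the energies. I state the convention once: the level is ωB97M-V/def2-TZVP//B3LYP-D3(BJ)/def2-SVP in the gas phase and the energies are given in electronic energy, unless something else is named; a barrier is counted from the separated molecules. I start with the whole step, which has a reaction energy in electronic energy between the separate, relaxed molecules of the two sides at ωB97M-V/def2-TZVP//B3LYP-D3(BJ)/def2-SVP in the gas phase that comes to -44.2 kcal/mol. Then the height of the climb. The calculation gives a barrier in electronic energy above the separated molecules at ωB97M-V/def2-TZVP//B3LYP-D3(BJ)/def2-SVP in the gas phase that comes to 13.8 kcal/mol. Against that number, the blind forecast of 10.5 kcal/mol for the barrier in electronic energy above the separated molecules at ωB97M-V/def2-TZVP//B3LYP-D3(BJ)/def2-SVP in the gas phase came out 3.3 kcal/mol too low.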